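All four paths start from the same two molecules, `Br[c:7]1o[cH:4][cH:8][cH:2]1` and `COC(=O)[CH:5]=[CH2:9]`. The ring molecule is a five-membered ring that carries bromine on C7, and C7 and C4 flank the ring oxygen. The other molecule has its ester group on C5 and its methylene end at C9. On every path, two new bonds join the ends of the ring to these two alkene carbons. C7-C2 drops to a single bond, C8-C4 drops to a single bond, C5-C9 drops to a single bond, and C2-C8 rises to a double bond. At each transition state the reacting atoms form a ring of six atoms, and the ester carbonyl group is s-cis to the reacting C5-C9 double bond.

Where do the paths part? On the ortho paths, C7-C5 forms and C4-C9 forms. On the meta paths, C7-C9 forms and C4-C5 forms. Each pairing goes by two names, endo and exo. The exo meta path leads to `COC(=O)[C@@H]1C[C@@]2(Br)C=C[C@@H]1O2`, the endo ortho path to `COC(=O)[C@@H]1C[C@@H]2C=C[C@@]1(Br)O2`, the exo ortho path to `COC(=O)[C@@H]1C[C@H]2C=C[C@]1(Br)O2`, and the endo meta path to `COC(=O)[C@H]1C[C@@]2(Br)C=C[C@@H]1O2`.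

By bond order is meant the Wiberg bond order in the IAO basis, at B3LYP-D3(BJ)/def2-SVP. How far have the new bonds come at each transition state, and how high is each barrier?

The exo meta path comes to its saddle point here: C7-C9 has made 52% of its change in bond order at the transition state of the exo meta path, and C4-C5 has made 36% of its change in bond order. In the calculation, the two forming bonds have made 44% of their change in bond order on average.

The endo ortho path makes the other pairing of bonds. C7-C5 has made 32% of its change in bond order at the transition state of the endo ortho path, and C4-C9 has made 55% of its change in bond order. For this structure, the two forming bonds have made 43% of their change in bond order on average.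

The exo ortho path makes that pairing too. C7-C5 has made 32% of its change in bond order at the transition state of the exo ortho path, and C4-C9 has made 55% of its change in bond order. Here, the two forming bonds have made 43% of their change in bond order on average.

The endo meta path returns to the meta pairing. C7-C9 has made 52% of its change in bond order at the transition state of the endo meta path, and C4-C5 has made 34% of its change in bond order. Computed for this saddle point, the two forming bonds have made 43% of their change in bond order on average.

Now the barriers, all counted from one start. The level is ωB97M-V/def2-TZVP//B3LYP-D3(BJ)/def2-SVP in the gas phase and the energies are given in electronic energy, unless something else is named; a barrier is counted from the separated molecules. In rising order of the barrier in electronic energy above the separated molecules at ωB97M-V/def2-TZVP//B3LYP-D3(BJ)/def2-SVP in the gas phase: the endo ortho path, 16.9 kcal/mol, and the endo meta path, 17.0 kcal/mol, about the same; the exo meta path, 18.7 kcal/mol, and the exo ortho path, 18.7 kcal/mol, about the same.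

What of the two endo paths, set side by side? The barrier in electronic energy above the separated molecules at ωB97M-V/def2-TZVP//B3LYP-D3(BJ)/def2-SVP in the gas phase of the endo meta path and that of the endo ortho path lie 0.1 kcal/mol apart, which counts as about the same. The endo ortho path and the endo meta path lie too close to name a winner.

And the two exo paths, each set beside the endo ortho path? The barrier in electronic energy above the separated molecules at ωB97M-V/def2-TZVP//B3LYP-D3(BJ)/def2-SVP in the gas phase of the exo ortho path lies 1.8 kcal/mol above that of the endo ortho path. The barrier in electronic energy above the separated molecules at ωB97M-V/def2-TZVP//B3LYP-D3(BJ)/def2-SVP in the gas phase of the exo meta path lies 1.8 kcal/mol above that of the endo ortho path. The series as a whole shows a range of 1.8 kcal/mol between the lowest and the highest value of the barrier in electronic energy above the separated molecules at ωB97M-V/def2-TZVP//B3LYP-D3(BJ)/def2-SVP in the gas phase in the series.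

What sets the transition states apart? As for their place along the path, the transition state is central in all four paths.

Which new bond has come further on the ortho paths? At the transition state of the endo ortho path, C7-C5 is less advanced than C4-C9. At the transition state of the exo ortho path, C7-C5 is less advanced than C4-C9.

How evenly do the two bonds form? The optimised structures show a synchronicity of 0.82 at the transition state of the exo meta path and a synchronicity of 0.74 at the transition state of the endo ortho path. Beside these stand a synchronicity of 0.74 at the transition state of the exo ortho path and a synchronicity of 0.79 at the transition state of the endo meta path.

What energy does each product side reach? The calculation arrives at a reaction energy on the exo meta path of -17.2 kcal/mol in electronic energy between the separate, relaxed molecules of the two sides at ωB97M-V/def2-TZVP//B3LYP-D3(BJ)/def2-SVP in the gas phase. Next comes a reaction energy on the endo ortho path of -16.9 kcal/mol in electronic energy between the separate, relaxed molecules of the two sides at ωB97M-V/def2-TZVP//B3LYP-D3(BJ)/def2-SVP in the gas phase. Then there is a reaction energy on the exo ortho path of -15.9 kcal/mol in electronic energy between the separate, relaxed molecules of the two sides at ωB97M-V/def2-TZVP//B3LYP-D3(BJ)/def2-SVP in the gas phase. Beside it stands a reaction energy on the endo meta path of -17.9 kcal/mol in electronic energy between the separate, relaxed molecules of the two sides at ωB97M-V/def2-TZVP//B3LYP-D3(BJ)/def2-SVP in the gas phase.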